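In `Br[c:5]1[cH:6][cH:4]o[cH:8]1` the reacting carbons C4 and C8 are the two ring atoms next to the oxygen, and the bromine sits on C5, the neighbour of C8. In `CO/[CH:1]=[CH:2]/C#N` the alkene carbon C1 bears the methoxy group and C2 bears the cyano group. The product `CO[C@H:1]1[C@@H:4]2O[C@@H:8]([C:5](Br)=[CH:6]2)[C@@H:2]1C#N` shows what has to happen: C4-C1 forms and C8-C2 forms, C6-C5 rises to a double bond, and C1-C2, C4-C6 and C5-C8 drop to single bonds. At the transition state the reacting atoms make up a ring of six atoms, and the path treated is the exo one.

The forecaster reasoned that the five-membered ring gives up a stabilisation which the two new bonds would repay only in part. It thought that the bromine would do little beyond slightly weakening the diene. The forecaster argued that the methoxy group feeds the alkene while the cyano group draws on it, so the alkene should be only weakly activated. From this a barrier of middling height and a mildly downhill reaction energy were expected.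

For the energies a convention is needed: what follows is electronic energy at ωB97M-V/def2-TZVP on geometries from B3LYP-D3(BJ)/def2-SVP in the gas phase wherever nothing else is named, with each barrier counted from the separated molecules. The saddle point then stands at a barrier in electronic energy above the separated molecules at ωB97M-V/def2-TZVP//B3LYP-D3(BJ)/def2-SVP in the gas phase that comes to 26.3 kcal/mol. On this height, the blind forecast of 22.0 kcal/mol for the barrier in electronic energy above the separated molecules at ωB97M-V/def2-TZVP//B3LYP-D3(BJ)/def2-SVP in the gas phase was 4.3 kcal/mol too low. The two sides of the equation are linked by a reaction energy of -10.0 kcal/mol in electronic energy between the separate, relaxed molecules of the two sides at ωB97M-V/def2-TZVP//B3LYP-D3(BJ)/def2-SVP in the gas phase. The blind forecast of -11.0 kcal/mol for the reaction energy in electronic energy between the separate, relaxed molecules of the two sides at ωB97M-V/def2-TZVP//B3LYP-D3(BJ)/def2-SVP in the gas phase was 1.0 kcal/mol too low, which counts as a hit.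

The same saddle point carries other numbers once the kind of energy changes. With vibrations in their ground state included, going from electronic energy to electronic energy with zero-point energy at B3LYP-D3(BJ)/def2-SVP in the gas phase moves the barrier, counted from the separated molecules, by 0.9 kcal/mol, which counts as about the same. The enthalpy of activation is the difference in heat content between transition state and starting point, that is, electronic energy plus zero-point and thermal terms. For this step, going from electronic energy to enthalpy at B3LYP-D3(BJ)/def2-SVP in the gas phase moves the barrier, counted from the separated molecules, by 0.3 kcal/mol, which counts as about the same. The next kind is the free energy, where going from electronic energy to free energy (harmonic, 1 atm) at B3LYP-D3(BJ)/def2-SVP in the gas phase raises the barrier, counted from the separated molecules, by 14.2 kcal/mol. With the low modes treated after Grimme the calculation arrives at a barrier in free energy (low modes after Grimme, 1 atm) above the separated molecules at ωB97M-V/def2-TZVP//B3LYP-D3(BJ)/def2-SVP in the gas phase that comes to 41.1 kcal/mol. A change of standard state leads to a barrier in free energy (low modes after Grimme, 1 M) above the separated molecules at ωB97M-V/def2-TZVP//B3LYP-D3(BJ)/def2-SVP in the gas phase that comes to 39.3 kcal/mol.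

What remains is the starting point of the count. The two partners can form a complex ahead of the saddle point, and from that zero the step has a barrier in electronic energy above the complex of the two partners at ωB97M-V/def2-TZVP//B3LYP-D3(BJ)/def2-SVP in the gas phase that comes to 31.9 kcal/mol.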